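For the step `CC(C)[C:8]1=[CH:3][C@:7](C)([C:1](C)=O)[CH:4]=[CH:6]1>>CC(C)[C:8]1=[CH:6][CH:4]=[C:7](C)[C@H:3]1[C:1](C)=O`, how high is the barrier, how long are the two bonds to C1 at the transition state, and what does that transition state look like?

The forecaster could see the two structures, the bonds that change, the level and the medium, and it could see no number of the calculation. As drawn, from left to right, this step is a [1,5]-sigmatropic shift of an acyl group around a cyclopentadiene ring. The reactant holds a five-membered ring of C7, C3, C8, C6 and C4. C7 is the saturated ring carbon, and it bears a methyl group and the acetyl group, whose carbonyl carbon is C1. C8 bears the isopropyl group and is joined to C3 by a double bond, and C4 is joined to C6 by a double bond. In the product C3 carries a hydrogen and the acetyl group, while C7 keeps its methyl group and is joined to C4 by a double bond. So the drawing asks for one new bond and one lost bond: C1-C3 forms and C1-C7 breaks. Around the ring, C7-C4 rises to a double bond, C8-C6 rises to a double bond, C3-C8 drops to a single bond and C6-C4 drops to a single bond.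

From these structures the forecaster reasoned that an acyl group would migrate more readily than an alkyl group. The carbonyl pi system was thought to interact with the developing pi density of the ring. That interaction should stabilise a bridging arrangement of C1 between C7 and C3. A barrier below that of a methyl shift was expected. The forecaster reasoned that the symmetric three-centre character of the shift should keep the transition state central. It expected the forming C1-C3 bond to be a little longer than the breaking C1-C7 bond.

The calculation now answers these points one at a time. For the energies, what follows is electronic energy at ωB97M-V/def2-TZVP on geometries from B3LYP-D3(BJ)/def2-SVP in the gas phase wherever nothing else is named, with each barrier counted from the minimum at the reactant end of the path. The balance of the whole step comes out as a reaction energy in electronic energy between the minima at the two ends of the path at ωB97M-V/def2-TZVP//B3LYP-D3(BJ)/def2-SVP in the gas phase that comes to -1.5 kcal/mol. The effect of the medium comes next. Going from the gas phase to the SMD (solvation model based on density) continuum model of toluene at B3LYP-D3(BJ)/def2-SVP, in electronic energy, moves the barrier, counted from the reactant at its lowest located minimum, by 0.3 kcal/mol, which counts as about the same. Going from the gas phase to the SMD (solvation model based on density) continuum model of acetonitrile at B3LYP-D3(BJ)/def2-SVP, in electronic energy, moves the barrier, counted from the reactant at its lowest located minimum, by 0.6 kcal/mol, which counts as about the same. With the method varied, keeping the structures of the saddle point and of the minima on both sides as B3LYP-D3(BJ)/def2-SVP gave them, the barrier in electronic energy above the minimum at the reactant end of the path in the gas phase is 19.7 kcal/mol at B3LYP-D3(BJ)/def2-SVP, 20.7 kcal/mol at M06-2X/6-31G(d), 21.1 kcal/mol at M06-2X/def2-TZVP, 22.3 kcal/mol at ωB97X-D/6-311+G(d,p) and 23.0 kcal/mol at ωB97M-V/def2-TZVP. The blind forecast of 21.0 kcal/mol for the barrier in electronic energy above the minimum at the reactant end of the path at ωB97M-V/def2-TZVP//B3LYP-D3(BJ)/def2-SVP in the gas phase lies 2.0 kcal/mol under the calculated value and counts as a hit.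

The geometry of the two bonds to C1 is the next question. The reactant has C1-C7 measuring 1.56 Å at the reactant end of the path. The saddle point has C1-C7 measuring 1.91 Å at the transition state. The forecast of 2.08 Å for C1-C7 is 0.17 Å longer than the calculated value. The product has C1-C3 measuring 1.54 Å at the product end of the path. The saddle point has C1-C3 measuring 1.90 Å at the transition state. The forecast of 2.18 Å for C1-C3 is 0.28 Å longer than the calculated value. Side by side, C1-C3 at the transition state, 1.90 Å, and C1-C7, 1.91 Å, are about the same.

What remains is the electronic look of the saddle point. Here charges are IAO charges and bond orders are Wiberg bond orders in the IAO basis, at B3LYP-D3(BJ)/def2-SVP. The charges of the migrating carbon come as 0.39 e on C1 at the reactant end of the path and 0.39 e on C1 at the transition state. The ring carbon that gives up the acetyl group has -0.01 e on C7 at the reactant end of the path and 0.01 e on C7 at the transition state. The ring carbon that receives it has -0.17 e on C3 at the reactant end of the path and -0.16 e on C3 at the transition state. In the ring, the saddle point shows a bond order of 1.30 for C7-C4 and a bond order of 1.39 for C8-C6. Beside them stand a bond order of 1.32 for C3-C8 and a bond order of 1.45 for C6-C4. The two bonds to C1 show a bond order of 0.44 for C1-C3 and a bond order of 0.43 for C1-C7. C1-C3 has made 45% of its change in bond order, and C1-C7 has made 53% of its change in bond order. On average the two forming and breaking bonds stand at 49% of their change in bond order, with a synchronicity of 0.92 at the transition state. Along the path the bonds change in one stage. The blind forecast that the transition state would be central holds: the saddle point is central.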